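Study notes on a single step, so I can come back to it later: `[H]/N=C(/N)[C:4](=O)[CH2:9][CH3:5]>>[CH2:5]=[CH2:9].[H]/N=C(/N)[CH:4]=O`.

First look at the structures: the forecaster thought of a ketone that would fall apart on its own and expel its ethyl chain as ethylene, while the carbonyl carbon would pick up a hydrogen and become an aldehyde carbon.

Now what the drawing itself says. H5 sits on C5, C5 is joined to C9, and C9 is joined to the carbonyl carbon C4, which also carries the oxygen and the carbon with the two nitrogens. C4-H5 forms, C5-H5 breaks, C9-C4 breaks, and C9-C5 rises to a double bond. C4, C9, C5 and H5 are the reacting atoms, and they form a ring of four atoms.

The forecaster reasoned that this small ring would make the step a four-center hydrogen transfer with bond cleavage running alongside. It argued that a six-atom arrangement would have been the geometrically comfortable one. The forecaster pictured H5 passing over a bridging position between two carbons, and it thought that orbital overlap in the ring would be poor. The forecaster concluded that the barrier should lie in the range of concerted thermal four-center eliminations. For the lengths, the forecaster reasoned that the ethylene fragment would have to be largely detached for H5 to reach C4. It expected a stretched C9-C4 for that reason. H5 was expected to sit roughly midway between C5 and C4, with both of its bonds elongated. The forecaster judged that this balanced hydrogen and a partly developed double bond would make the transition state central.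

Now the calculation, with the conventions noted once: the level is ωB97M-V/def2-TZVP//B3LYP-D3(BJ)/def2-SVP in the gas phase and the energies are given in electronic energy, unless something else is named; a barrier is counted from the minimum at the reactant end of the path.

Start with the overall energy of the split. Breaking the ketone into ethylene and the aldehyde comes with a 30.2 kcal/mol reaction energy in electronic energy between the minima at the two ends of the path at ωB97M-V/def2-TZVP//B3LYP-D3(BJ)/def2-SVP in the gas phase. And how high is the climb to get there? The calculation gives an 83.5 kcal/mol barrier in electronic energy above the minimum at the reactant end of the path at ωB97M-V/def2-TZVP//B3LYP-D3(BJ)/def2-SVP in the gas phase. The blind forecast of 72.0 kcal/mol for the barrier in electronic energy above the minimum at the reactant end of the path at ωB97M-V/def2-TZVP//B3LYP-D3(BJ)/def2-SVP in the gas phase lies 11.5 kcal/mol under the calculated value.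

What kind of point sits at the top of that climb? The optimised structure has a single imaginary frequency of 1051i cm-1, and the path has a single stage. Of the stretching of the three forming and breaking bonds in the imaginary mode, C5-H5 makes up 68%. Then the bond to the carbonyl carbon: of the stretching of the three forming and breaking bonds in the imaginary mode, C9-C4 makes up 9%.

Now the geometry, beginning with where H5 comes from. H5 sits on C5 with a C5-H5 distance of 1.10 Å at the reactant end of the path. The stretched bond then shows a C5-H5 distance of 1.66 Å at the transition state. On the receiving carbon, the structure has a C4-H5 distance of 1.23 Å. The forecast of 1.45 Å for C4-H5 is 0.22 Å longer than the calculated value. C5-H5 at the transition state, 1.66 Å, is longer than C4-H5, 1.23 Å. So H5 sits closer to C4 than the forecaster's guess of roughly midway had placed it. The finished bond has a C4-H5 distance of 1.12 Å at the product end of the path.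

Next comes the carbon-carbon bond that has to go. C9-C4 comes in with a C9-C4 distance of 1.51 Å at the reactant end of the path, then shows a C9-C4 distance of 1.75 Å at the transition state. The forecast of 2.10 Å for C9-C4 is 0.35 Å longer than the calculated value.

Final question: how far has each bond come, and what does the geometry look like as a whole? Conventions for this part: charges are IAO charges and bond orders are Wiberg bond orders in the IAO basis, at B3LYP-D3(BJ)/def2-SVP. C5 carries -0.38 e on C5 at the reactant end of the path, then -0.16 e on C5 at the transition state. C4 carries 0.35 e on C4 at the reactant end of the path, then 0.22 e on C4 at the transition state. Bond by bond, the calculation shows a C4-H5 bond order of 0.62, a C5-H5 bond order of 0.23 and a C9-C4 bond order of 0.64. The new double bond C9-C5 carries a C9-C5 bond order of 1.22.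

Put as progress, C4-H5 has covered 69% of the way to its product bond order, and C5-H5 has covered 76% of the way to its product bond order. C9-C4 has covered 36% of the way to its product bond order. At the transition state, C4-H5 is further along than C9-C4, and C5-H5 is further along than C9-C4 at the transition state. On average the three forming and breaking bonds stand at 60% of their change in bond order at the transition state, with a synchronicity of 0.80 at the transition state. As for the character of this geometry, the blind forecast that the transition state would be central does not hold: this is a late transition state.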